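`C[C:4]([CH3:1])=[CH:3][N-:10][N+:5]#[C:6]c1cc(F)cc(F)c1`

Note to self, the two bonds to track are H1-C6 and H1-C1 in `C[C:4]([CH3:1])=[CH:3][N-:10][N+:5]#[C:6]c1cc(F)cc(F)c1>>C[C:4](=[CH2:1])/[CH:3]=[N:10]\[N:5]=[CH:6]\c1cc(F)cc(F)c1`. The step drawn here, read from left to right, is a [1,6] shift of hydrogen from a methyl group, cis to the dipole on the far carbon of the vinyl group, to the nitrile carbon of an N-vinyl nitrile imine, giving an azine. This shift is one of two rival steps of this nitrile imine, and this calculation does not show it to beat the other, ring closure to a 4H-pyrazole.

On the left stands `C[C:4]([CH3:1])=[CH:3][N-:10][N+:5]#[C:6]c1cc(F)cc(F)c1`, one net neutral molecule with two formal charges, minus on N10 and plus on N5. On the right stands `[CH2:1]=[C:4](C)/[CH:3]=[N:10]\[N:5]=[CH:6]\c1cc(F)cc(F)c1`, again one molecule, and here every atom is formally uncharged. N10 and N5 each end up with a double bond to carbon.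

H1 starts on C1, the carbon of one of the two methyl groups on C4, and ends on C6. Count the chain from the atom that gives up H1 to the atom that takes it: C1, C4, C3, N10, N5, C6, six atoms. The new H1-C6 bond puts a hydrogen on the carbon that carries the aryl group, a phenyl ring with fluorine at both positions meta to C6. With H1-C1 lost, C1 is a methylene end.

The bonds of the chain change as well. C1-C4 rises to a double bond. C4-C3 drops to a single bond. C3-N10 rises to a double bond. N5-C6 is drawn triple on the left and double on the right.

The second methyl group stays on C4, next to the new methylene end. The right side is drawn with fixed geometry: about C3-N10, C4 and N5 are cis, and about N5-C6, H1 is cis to N10.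

A reaction energy here is the product side's energy less the reactant side's, taken between the reactant and the product, each at its lowest located minimum; the geometries, the harmonic frequencies and the energies all come from one level, B3LYP-D3(BJ)/def2-SVP in the gas phase; the class is one in which one molecule becomes another; each species counts as an ideal gas at 1 atm, 298.15 K; what is called the entropy term is minus the temperature times the change of entropy: plus where entropy is lost, minus where it is gained. A correction of +2.4 kcal/mol leads from this step's reaction energy of -20.5 kcal/mol in electronic energy to -18.1 kcal/mol in free energy. +2.0 kcal/mol is the entropy term by itself: with the count of molecules unchanged, translation carries over and rotation nearly so; zero-point energy and thermal enthalpy make up the other +0.4 kcal/mol of the correction. Over all 17,607 computed steps in which one molecule becomes another, whatever their class, none larger than 26 non-hydrogen atoms, the median correction is +0.1 kcal/mol, four in five from -1.6 kcal/mol to +3.1 kcal/mol; where no class is known, the rule by the count of molecules adds nothing to the electronic reaction energy; keep a margin of 3.0 kcal/mol. Narrowed to this class (99 counted steps) the median correction is +1.4 kcal/mol and four in five fall between +0.6 kcal/mol and +2.5 kcal/mol; the step told here stands inside that range. To estimate the reaction energy in free energy of a further step of this class, add 1.4 kcal/mol to its electronic reaction energy and allow a margin of 1.1 kcal/mol, that range's farthest reach from its median, which covers at least four in five of the counted steps; a margin here is on the correction alone, not on the reaction energy's own accuracy; this class's margin exceeds half of its median correction (1.1 kcal/mol against 1.4 kcal/mol): four in five counted steps are corrected the same way, by anything from +0.6 kcal/mol to +2.5 kcal/mol, so the class's rule gives the sign rather than the amount. Here the rule by the count of molecules leaves -20.5 kcal/mol as it stands, and the calculation gives -18.1 kcal/mol: a gap of 2.4 kcal/mol, inside that rule's margin of 3.0 kcal/mol. By the class's median, -20.5 kcal/mol plus 1.4 kcal/mol, the estimate for this step is -19.1 kcal/mol: a gap of 1.0 kcal/mol to the computed -18.1 kcal/mol, inside the class's margin of 1.1 kcal/mol; on this step the class's rule is the closer of the two.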